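`O=C(O)[C@@H](CC1CCC1)N1C[C@H](c2ccccc2)[C@@H]([CH2:7][N:3]2[CH2:4][CH2:8][CH:5]([c:6]3nc4ncccn4[cH:1]3)[CH2:2][CH2:9]2)C1`

Look first at the neighbours, for your question about how this ring moves starts with them: a fused pair of aromatic rings hangs from C5 through its carbon C6, and the methylene C7 hangs from N3. Here is the whole molecule: `O=C(O)[C@@H](CC1CCC1)N1C[C@H](c2ccccc2)[C@@H]([CH2:7][N:3]2[CH2:4][CH2:8][CH:5]([c:6]3nc4ncccn4[cH:1]3)[CH2:2][CH2:9]2)C1`. Beyond C7 lies a pyrrolidine ring with a phenyl group on the adjacent carbon, and the pyrrolidine nitrogen carries a carbon bearing a carboxylic acid and a cyclobutylmethyl group. Those distant groups ride along. The atoms C9, C2, C5, C8, C4 and N3 make up the piperidine ring, with C5 and N3 at opposite ends, and C2, C8, C4 and C9 are plain methylene carbons between them. N3 bears no hydrogen; its neighbours are C4, C9 and C7. The step is a piperidine ring moving out of its chair. The drawing leaves several things open. Which chair does the ring start from, and what shape does it reach? How does the geometry at N3 change, and does the aromatic group on C5 stay put? How much energy does the step take? The source of both energies and geometries is the neural network potential OrbMol v2. Take the shapes first. The chair is the one in which C6 on C5 is axial and C7 on N3 is equatorial. The ring starts as a chair and finishes as a twist-boat. The angle sum at N3 goes from about 335° in the chair to 355° in the transition state and to about 340° in the twist-boat. C5-C6 turns as well on the way. The potential was trained to match ωB97M-V with def2-TZVPD. Now for the energies. Barriers count from the starting form, in gas-phase electronic energy. The ring climbs a barrier of 12.2 kcal/mol. The path was traced from one initial conformer. The step ends 6.8 kcal/mol above its start, and the ring needs 5.4 kcal/mol for the reverse step. The step stops before the inverted chair, which was not computed. Keep one caution about the start in mind: a chair with an axial group need not be the lower of the ring's two chairs.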